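A: Start from the drawing, `Fc1cc(F)cc([C:7]([O:5][CH2:9][CH:2]=[CH2:6])=[CH2:1])c1`. C7 carries the difluorophenyl ring, the ether oxygen O5 and the methylene end C1. O5 is tied to C9, and the allyl chain runs from C9 through C2 to the free methylene end C6.
B: Which bonds must change to reach `Fc1cc(F)cc([C:7](=[O:5])[CH2:1][CH2:6][CH:2]=[CH2:9])c1`?
A: C1-C6 forms and O5-C9 breaks. C7-O5 rises to a double bond, and so does C9-C2. C1-C7 drops to a single bond, likewise C2-C6. The reacting atoms form a ring of six at the transition state, a chair.
B: What would one expect for the height?
A: The forecaster reasoned that the aryl group on C7 should stabilise the developing carbonyl through conjugation. It thought that the fluorines, being remote, should matter only inductively. It expected the barrier to come out somewhat under that of an unsubstituted allyl vinyl ether.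
B: And the energy of reaction?
A: The forecaster argued that the trade of bonds should be strongly favourable, and that conjugation of the new carbonyl with the ring should add to it.
B: Fix the convention before any value.
A: Here it is: unless something else is named, an energy here is an electronic energy at ωB97M-V/def2-TZVP on geometries from B3LYP-D3(BJ)/def2-SVP in the gas phase, and a barrier is counted from the reactant at its lowest located minimum. The saddle point then stands at a barrier of 29.0 kcal/mol in electronic energy above the reactant at its lowest located minimum at ωB97M-V/def2-TZVP//B3LYP-D3(BJ)/def2-SVP in the gas phase.
B: Regarding the height: the blind forecast of 27.0 kcal/mol for the barrier in electronic energy above the reactant at its lowest located minimum at ωB97M-V/def2-TZVP//B3LYP-D3(BJ)/def2-SVP in the gas phase was 2.0 kcal/mol too low, which counts as a hit. Does the kind of energy matter?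
A: With zero-point energy, going from electronic energy to electronic energy with zero-point energy at B3LYP-D3(BJ)/def2-SVP in the gas phase moves the barrier, counted from the reactant at its lowest located minimum, by 0.9 kcal/mol, which counts as about the same. For the enthalpy, going from electronic energy to enthalpy at B3LYP-D3(BJ)/def2-SVP in the gas phase lowers the barrier, counted from the reactant at its lowest located minimum, by 1.5 kcal/mol.
B: Define the next kind.
A: The free energy of activation is the free energy of the transition state minus that of the starting point, thermal and entropic terms included. The calculation gives a barrier of 29.7 kcal/mol in free energy (harmonic, 1 M) above the reactant at its lowest located minimum at ωB97M-V/def2-TZVP//B3LYP-D3(BJ)/def2-SVP in the gas phase. With the other treatment of low modes it is a barrier of 29.2 kcal/mol in free energy (low modes after Grimme, 1 M) above the reactant at its lowest located minimum at ωB97M-V/def2-TZVP//B3LYP-D3(BJ)/def2-SVP in the gas phase.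
B: And a different starting point?
A: The path itself ends in its own minimum, which leaves a barrier of 26.8 kcal/mol in electronic energy above the minimum at the reactant end of the path at ωB97M-V/def2-TZVP//B3LYP-D3(BJ)/def2-SVP in the gas phase.
B: Last, the two sides of the reaction.
A: The blind forecast of -22.0 kcal/mol for the reaction energy in electronic energy between the separate, relaxed molecules of the two sides at ωB97M-V/def2-TZVP//B3LYP-D3(BJ)/def2-SVP in the gas phase was 1.6 kcal/mol too low, which counts as a hit.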